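`FC(F)[CH2:4][OH:1].C[C:9](Cc1ccco1)=[O:8]`

Look at what sits on the reacting atoms. In the alcohol, C4 carries O1 with its hydrogen H1, the hydrogen H4 and a difluoromethyl group. In the ketone, C9 carries the carbonyl oxygen O8, a methyl group and a methylene that leads to a furan ring. Here is the reaction as drawn: `FC(F)[CH2:4][OH:1].C[C:9](Cc1ccco1)=[O:8]>>FC(F)[CH:4]=[O:1].C[C@H:9](Cc1ccco1)[OH:8]`. The step drawn here, read from left to right, is an uncatalysed transfer of two hydrogens from an alcohol to a carbonyl group.

What changes? You can read it off the drawing. H4-C4 and O1-H1 break, while H4-C9 and H1-O8 form. Two bonds form and two break. C4-O1 rises to a double bond, and C9-O8 drops to a single bond.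

How high should that climb be? The forecaster reasoned that a hydride and a proton would have to leave neutral atoms with no metal or base to help. It expected a strongly distorted geometry with heavy charge separation and a very high barrier. The forecaster argued that the difluoromethyl group would make the carbon a poor hydride donor. It judged that the furan ring would lend no real activation behind its methylene.

And where should the step end? The forecaster reasoned that reducing a ketone while oxidising a primary alcohol to an aldehyde should be inherently uphill. It expected the fluorines next to the new carbonyl to make the aldehyde still less favourable, and it concluded that the step should be clearly endothermic.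

Now you need a convention: energies are given in electronic energy at ωB97M-V/def2-TZVP//B3LYP-D3(BJ)/def2-SVP in the gas phase and a barrier is counted from the separated molecules, unless something else is named. The calculation gives a 33.3 kcal/mol barrier at ωB97M-V/def2-TZVP//B3LYP-D3(BJ)/def2-SVP in the gas phase, in electronic energy, above the separated molecules. The blind forecast of 52.0 kcal/mol for the barrier in electronic energy above the separated molecules at ωB97M-V/def2-TZVP//B3LYP-D3(BJ)/def2-SVP in the gas phase was 18.7 kcal/mol too high.

But where does the count start? The climb also comes out as a 42.5 kcal/mol barrier at ωB97M-V/def2-TZVP//B3LYP-D3(BJ)/def2-SVP in the gas phase, in electronic energy, above the complex of the two partners. How far apart do the two zeros lie? Counted from the complex of the two partners the barrier in electronic energy at B3LYP-D3(BJ)/def2-SVP in the gas phase is 13.4 kcal/mol higher than counted from the separated molecules. Keep basis-set superposition in mind: with a double-zeta basis, partners that sit close use each other's basis functions, so the complex and the saddle point both come out a few kcal/mol too low relative to the separated molecules.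

Now keep the structures and change the method of counting energy. One set of structures, the saddle point and the minima on both sides as optimised at B3LYP-D3(BJ)/def2-SVP, gives a barrier in electronic energy above the separated molecules in the gas phase of 22.8 kcal/mol at B3LYP-D3(BJ)/def2-SVP, 26.3 kcal/mol at B3LYP-D3(BJ)/6-31G(d), 32.4 kcal/mol at M06-2X/def2-TZVP, 21.3 kcal/mol at PBE0-D3(BJ)/def2-SVP and 33.3 kcal/mol at ωB97M-V/def2-TZVP. Take the shifts one at a time. In electronic energy in the gas phase, the change from B3LYP-D3(BJ)/def2-SVP to B3LYP-D3(BJ)/6-31G(d)//B3LYP-D3(BJ)/def2-SVP raises the barrier, counted from the separated molecules, by 3.5 kcal/mol. Next, in electronic energy in the gas phase, the change from B3LYP-D3(BJ)/def2-SVP to M06-2X/def2-TZVP//B3LYP-D3(BJ)/def2-SVP raises the barrier, counted from the separated molecules, by 9.6 kcal/mol. And finally, in electronic energy in the gas phase, the change from B3LYP-D3(BJ)/def2-SVP to PBE0-D3(BJ)/def2-SVP//B3LYP-D3(BJ)/def2-SVP lowers the barrier, counted from the separated molecules, by 1.5 kcal/mol.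

Where does the step lead? The path has a 13.4 kcal/mol reaction energy at ωB97M-V/def2-TZVP//B3LYP-D3(BJ)/def2-SVP in the gas phase, in electronic energy, between the minima at the two ends of the path. The path also has a 12.6 kcal/mol reaction energy at B3LYP-D3(BJ)/def2-SVP in the gas phase, in electronic energy, between the minima at the two ends of the path. The two sides have a 10.6 kcal/mol reaction energy at ωB97M-V/def2-TZVP//B3LYP-D3(BJ)/def2-SVP in the gas phase, in electronic energy, between the separate, relaxed molecules of the two sides. The blind forecast of 9.0 kcal/mol for the reaction energy in electronic energy between the separate, relaxed molecules of the two sides at ωB97M-V/def2-TZVP//B3LYP-D3(BJ)/def2-SVP in the gas phase was 1.6 kcal/mol too low, which counts as a hit.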